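How far does the barrier of this step differ when the same saddle point is taken to other levels of theory?

Let us start patiently with the drawing, before any energy: `FC(F)(F)/[CH:6]=[CH:4]/[CH:2]=[CH2:8].C[C:5](C)=[CH:9][N+](=O)[O-]>>C[C:5]1(C)[CH2:8][CH:2]=[CH:4][C@@H:6](C(F)(F)F)[C@H:9]1[N+](=O)[O-]`. In the left molecule, C6 carries the trifluoromethyl group and is joined by a double bond to C4. C4 is bonded to C2, and C2 is joined by a double bond to the methylene end, C8. In the second molecule, C5 carries two methyl groups, C9 carries the nitro group, and a double bond joins C5 and C9. Now look at the right-hand side. C8-C5 forms and C6-C9 forms, and the product has a six-membered ring. In that ring, C9 with its nitro group is bonded to C6 with its trifluoromethyl group and to C5 with its two methyl groups. C2-C4 rises to a double bond. C8-C2 drops to a single bond, C4-C6 drops to a single bond, and C5-C9 drops to a single bond. The step drawn here, read from left to right, is a Diels-Alder reaction.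

The saddle point of this step is endo, and at it the reacting atoms form a ring of six atoms. It was optimised at B3LYP-D3(BJ)/def2-SVP, as were the minima on both sides, and every other level here is a single point on those geometries. That leaves two questions for you. What does going to each other level do to the barrier? And how high is the barrier at each of them?

Unless something else is named, barriers are counted from the separated molecules and given in electronic energy, in the gas phase, at B3LYP-D3(BJ)/def2-SVP.

Begin with a change of basis set alone, where with B3LYP-D3(BJ)/def2-SVP as the reference, B3LYP-D3(BJ)/def2-TZVP//B3LYP-D3(BJ)/def2-SVP gives a barrier, counted from the separated molecules, that is 6.3 kcal/mol higher, in electronic energy in the gas phase. Change the functional and the basis set at once, and with B3LYP-D3(BJ)/def2-SVP as the reference, M06-2X/6-31G(d)//B3LYP-D3(BJ)/def2-SVP gives a barrier, counted from the separated molecules, that is 1.7 kcal/mol higher, in electronic energy in the gas phase. Changing both in another way, with B3LYP-D3(BJ)/def2-SVP as the reference, PBE0-D3(BJ)/def2-TZVP//B3LYP-D3(BJ)/def2-SVP gives a barrier, counted from the separated molecules, that is 3.7 kcal/mol higher, in electronic energy in the gas phase. Finally, with a change of functional alone, with B3LYP-D3(BJ)/def2-SVP as the reference, ωB97X-D/def2-SVP//B3LYP-D3(BJ)/def2-SVP gives a barrier, counted from the separated molecules, that is 4.1 kcal/mol higher, in electronic energy in the gas phase.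

Now the barriers themselves, in the same order of levels. One set of structures, the saddle point and the minima on both sides as optimised at B3LYP-D3(BJ)/def2-SVP, gives a barrier in electronic energy above the separated molecules in the gas phase of 15.7 kcal/mol at B3LYP-D3(BJ)/def2-SVP, 22.0 kcal/mol at B3LYP-D3(BJ)/def2-TZVP, 17.4 kcal/mol at M06-2X/6-31G(d), 19.4 kcal/mol at PBE0-D3(BJ)/def2-TZVP and 19.8 kcal/mol at ωB97X-D/def2-SVP.

What about the energy of the whole step, from the two starting molecules to the ring? The calculation gives the step a -42.5 kcal/mol reaction energy at B3LYP-D3(BJ)/def2-SVP in the gas phase, in electronic energy, between the separate, relaxed molecules of the two sides. Next comes a -32.2 kcal/mol reaction energy at B3LYP-D3(BJ)/def2-TZVP//B3LYP-D3(BJ)/def2-SVP in the gas phase, in electronic energy, between the separate, relaxed molecules of the two sides. Then stands a -49.7 kcal/mol reaction energy at M06-2X/6-31G(d)//B3LYP-D3(BJ)/def2-SVP in the gas phase, in electronic energy, between the separate, relaxed molecules of the two sides. After that comes a -43.4 kcal/mol reaction energy at PBE0-D3(BJ)/def2-TZVP//B3LYP-D3(BJ)/def2-SVP in the gas phase, in electronic energy, between the separate, relaxed molecules of the two sides. The series closes with a -50.8 kcal/mol reaction energy at ωB97X-D/def2-SVP//B3LYP-D3(BJ)/def2-SVP in the gas phase, in electronic energy, between the separate, relaxed molecules of the two sides.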